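What path does the step `C1CC([C:8](=[O:4])/[CH:9]=[CH:1]\[O:5][SiH3:2])C1>>C1CC(/[C:8]([O:4][SiH3:2])=[CH:9]/[CH:1]=[O:5])C1` take, and how high is its barrier?

In the reactant, Si2 carries three hydrogens and sits on O5. O5 is bound to C1, a carbon with one hydrogen, and C1 is joined by a double bond to C9. C9 is bound to C8, and C8 carries the carbonyl oxygen O4 and a cyclobutyl ring. O5 and O4 thus stand at the two ends of the chain O5, C1, C9, C8, O4. In the product, Si2 sits on O4, and C1 is an aldehyde carbon with O5 as its carbonyl oxygen. The cyclobutyl ring is the same on both sides of the arrow. The O4-Si2 bond forms and the O5-Si2 bond breaks. C8-C9 rises to a double bond, and C1-O5 rises to a double bond. O4-C8 drops to a single bond, and C9-C1 drops to a single bond.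

The step drawn here, read from left to right, is a 1,5-shift of a silyl group between the two oxygens of a silyl enol ether of a 1,3-dicarbonyl compound.

From these structures one would expect the silyl group to move while the double bonds of the chain shift along it. The forecaster reasoned that silicon readily accepts a fifth partial bond. The forecaster reasoned that the conjugated chain should keep both oxygens aligned. It expected one concerted event with no intermediate. The forecaster argued that the two silicon-oxygen bonds should change together. The forecaster judged reactant and product to be close in energy, and it expected a central transition state. The forecaster thought the cyclobutyl substituent should not tip that balance. The forecaster reasoned that only hydrogens on silicon should leave the move facile, and it guessed a barrier to match.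

The path itself comes next. Unless something else is named, an energy here is an electronic energy at B3LYP-D3(BJ)/def2-SVP in the gas phase, and a barrier is counted from the minimum at the reactant end of the path. Bond orders are Wiberg bond orders in the IAO basis.

For Si2 and its two oxygens O4 and O5, 25% into the stretch of the path in which the bonds change, the electronic energy at B3LYP-D3(BJ)/def2-SVP in the gas phase stands at 2.0 kcal/mol above the minimum at the reactant end of the path; O4-Si2 is 2.10 Å long (bond order 0.28), O5-Si2 is 1.78 Å long (0.62).

Where does the transition state lie? The transition state lies at 54% of the stretch of the path in which the bonds change. O4-Si2 and O5-Si2 are the bonds to look at there: 54% into the stretch of the path in which the bonds change, the electronic energy at B3LYP-D3(BJ)/def2-SVP in the gas phase stands at 5.6 kcal/mol above the minimum at the reactant end of the path; O4-Si2 is 1.90 Å long (bond order 0.48), O5-Si2 is 1.90 Å long (0.47). As to its position, the blind forecast that the transition state would be central holds: judged by how far the bond changes have come at the transition state, 50% on average (under 40% early, over 60% late), the transition state is central; the per cent of the stretch says where it lies on the way, which is another measure.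

For the climb to this point, the calculation gives a barrier of 5.5 kcal/mol in electronic energy above the minimum at the reactant end of the path at ωB97M-V/def2-TZVP//B3LYP-D3(BJ)/def2-SVP in the gas phase. Beside it stands a barrier of 5.6 kcal/mol in electronic energy above the minimum at the reactant end of the path at B3LYP-D3(BJ)/def2-SVP in the gas phase. The blind forecast of 17.0 kcal/mol for the barrier in electronic energy above the minimum at the reactant end of the path at B3LYP-D3(BJ)/def2-SVP in the gas phase came out 11.4 kcal/mol too high.

Do O4-Si2 and O5-Si2 change together or one after the other? O4-Si2 is half changed at 46% of the stretch of the path in which the bonds change, and O5-Si2 is half changed at 62% of that stretch. The blind forecast that the two bonds would change together along the path has these numbers leaning against it: they put O4-Si2 ahead, though not by enough on every measure for a firm call. The forecast that the path would run in one stage holds: along the path the bonds change in one stage.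

The point at 54% of the stretch of the path in which the bonds change is not the path's end: its energy stands 5.3 kcal/mol above the minimum at the product end of the path. Last comes a reaction energy of 0.3 kcal/mol in electronic energy between the minima at the two ends of the path at B3LYP-D3(BJ)/def2-SVP in the gas phase.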